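Both members are built alike. In `C=[C:2](C)[O:4][CH2:3][NH2:6]` the oxygen O4 links the alkene carbon C2 to the methylene carbon C3, and C3 carries the amino nitrogen N6. The products are `[CH2:3]=[O:4]` and `C=[C:2](C)[NH2:6]`. Read off the drawn structures, C2-N6 forms, C2-O4 breaks, C3-N6 breaks, and C3-O4 rises to a double bond. The reacting atoms C2, O4, C3 and N6 form a ring of four atoms at the transition state. The one change is the group on C2: a methyl group in `C=C(C)OCN`, a hydrogen in `C=COCN`. It sits directly on an atom that both gains a bond and gives one up.

The forecaster reasoned that C2 must accommodate the departing oxygen and the arriving nitrogen at once. A methyl group there would press against both heteroatoms, and the forecaster thought that this would make the four-membered arrangement more costly. The forecaster argued that alkyl substitution on the double bond would also stabilise the reactant. It reasoned that the alkyl group might ease any positive character on C2, but it expected this counter-effect to be the weaker one. The hydrogen member was therefore expected to have the lower barrier, with a gap of small size.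

For what follows, energies are given in electronic energy at B3LYP-D3/TZVP in the gas phase, unless something else is named, and a barrier is counted from the reactant as the data set optimised it on its own. The energies are the RGD1 data set's own, at B3LYP-D3/TZVP; the set assigned each saddle point to its reaction with a trained classifier and reports no path followed from any of them at a DFT level; bond orders and charges are ours, at B3LYP-D3(BJ)/def2-SVP on the data set's geometries. As to which member lies below the other, the blind forecast that the hydrogen member would have the lower barrier holds: the barrier in electronic energy at B3LYP-D3/TZVP in the gas phase (above the reactant as the data set optimised it on its own) for the hydrogen member, 58.1 kcal/mol, is lower than that for the methyl member, 59.5 kcal/mol. On the size of the difference: the blind forecast of 2.0 kcal/mol for the gap by which the hydrogen member would lie below the other, both barriers taken in electronic energy at B3LYP-D3/TZVP in the gas phase (above the reactant as the data set optimised it on its own), came out 0.6 kcal/mol too large, which counts as a hit. Stated from one member to the other, the barrier in electronic energy at B3LYP-D3/TZVP in the gas phase (above the reactant as the data set optimised it on its own) of the methyl member lies 1.4 kcal/mol above that of the hydrogen member.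

The saddle points can now be set side by side, and by bond order is meant the Wiberg bond order in the IAO basis, at B3LYP-D3(BJ)/def2-SVP on the data set's geometries. The varied group stands on C2. The bond to ask about at this point is the new one to nitrogen: N6-C2 at the transition state of the hydrogen member, 1.69 Å, is shorter than C2-N6 at the transition state of the methyl member, 1.73 Å. In terms of bond order, the share of its change in bond order that N6-C2 has made at the transition state of the hydrogen member, 56%, and the share of its change in bond order that C2-N6 has made at the transition state of the methyl member, 54%, are about the same. The other bond at C2 is the one to oxygen, for which C2-O4 at the transition state of the methyl member, 1.78 Å, is longer than that bond at the transition state of the hydrogen member, 1.74 Å. For its share of change, the share of its change in bond order that C2-O4 has made at the transition state of the hydrogen member, 46%, and that at the transition state of the methyl member, 50%, are about the same.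

One atom removed from the substituent is C3-N6. The optimised structures show that C3-N6 at the transition state of the hydrogen member, 1.51 Å, and that bond at the transition state of the methyl member, 1.50 Å, are about the same, and the share of its change in bond order that C3-N6 has made at the transition state of the hydrogen member, 14%, and that at the transition state of the methyl member, 14%, are about the same. Within the methyl member, at the transition state of the methyl member, C3-N6 is less advanced than C2-N6, and C2-O4 is further along than C3-N6 at the transition state of the methyl member. Within the hydrogen member, at the transition state of the hydrogen member, N6-C2 is further along than C3-N6, and at the transition state of the hydrogen member, C3-N6 is less advanced than C2-O4. On the position of the saddle point, the transition state is early in both members.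

There remains the energy of the product side: the reaction energy in electronic energy at B3LYP-D3/TZVP in the gas phase (between the molecules of the two sides, each as the data set optimised it on its own) for the hydrogen member, 8.6 kcal/mol, and that for the methyl member, 9.5 kcal/mol, are about the same.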